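In `CC(C)(C)[CH2:3][CH2:9][N+:8](C)(C)[O-:1]>>CC(C)(C)[CH:3]=[CH2:9].C[N:8](C)[OH:1]`, two methyl groups stand on N8, and a carbon bearing three methyl groups stands on C3. The step drawn here, read from left to right, is a Cope elimination.

What is the molecule on the left? It is an amine oxide. N8 carries a formal positive charge, and O1, bonded to N8 alone, carries a formal negative charge. C9 is a methylene carbon between N8 and C3. C3 is a methylene carbon too, and H3 is one of its two hydrogens.

What stands on the right? There are two neutral molecules. One is an alkene whose double bond joins C3 and C9: C9 is a methylene end, and C3 bears one hydrogen and the carbon with three methyl groups. The other is a hydroxylamine, in which N8 bears two methyl groups and O1, and O1 bears the former H3. Neither N8 nor O1 has a formal charge on this side.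

Which bonds are new, and which are gone? H3 passes from C3 to O1: H3-C3 breaks and H3-O1 forms. C9-N8 breaks, and this parts the two products. C3-C9 rises to a double bond.

Both levels are run on one set of geometries, from B3LYP-D3(BJ)/def2-SVP; a reaction energy is the difference between the separate, relaxed molecules of the two sides; all energies are electronic energies in the gas phase. This step's reaction energy reads 7.2 kcal/mol at M06-2X/def2-TZVP and 6.8 kcal/mol at ωB97M-V/def2-TZVP, a shift of -0.4 kcal/mol. Within the class, over 61 counted steps, the median shift is -0.4 kcal/mol, with eight of ten between -0.8 kcal/mol and 0.0 kcal/mol; this step is among those counted and lies inside that span. With a further step of this class in hand, the estimate of the reaction energy at ωB97M-V/def2-TZVP is the value at M06-2X/def2-TZVP less 0.4 kcal/mol, usually to within 0.4 kcal/mol (how far the span above reaches from its median); it is the shift's spread that the margin measures: how near either level comes to the true value is another matter. On this step 7.2 kcal/mol less 0.4 kcal/mol gives 6.8 kcal/mol, which is the value computed at ωB97M-V/def2-TZVP to the tenth.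

How often such an estimate holds was counted on some computed cases of the class; for further cases it may hold less often.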